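A: Take the step as drawn, `Brc1ccc([C@H:6]2[CH2:8][CH:3]=[N:9]2)cc1>>Brc1ccc(/[CH:6]=[N:9]/[CH:3]=[CH2:8])cc1`. A para-bromophenyl group sits on C6, and C6 also carries one hydrogen, so it is a stereocentre in the reactant. Its two ring neighbours are N9 and C8.

B: And the other ring atoms?

A: C8 is a bare methylene, with two hydrogens and no substituent. C3 bears one hydrogen and is double-bonded to N9. N9 carries no hydrogen and no substituent. Nothing on either side bears a formal charge.

B: What ring does that make?

A: A four-membered ring, with one carbon-nitrogen double bond inside it and the aryl group outside it.

B: And what stands on the right of the arrow?

A: An open chain. It runs from the aryl group through C6, N9 and C3 to C8, which is now a terminal methylene. The benzene ring and its bromine are the same on both sides.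

B: Which bonds have to change, then?

A: C8-C6 breaks, and that opens the ring. C8-C3 rises to a double bond. N9-C6 rises to a double bond. C3-N9 drops to a single bond.

B: Does any hydrogen change places?

A: None as drawn: every hydrogen stays on the carbon that carries it, and the two sides are isomers. One bond breaks and three others change order.

B: What about the new double bond at C6?

A: In the product C6 bears the aryl group and one hydrogen. The aryl group on C6 and the vinyl group on N9 are drawn trans across N9-C6.

B: How high is the barrier to this opening?

A: Energies are electronic, at B3LYP-D3(BJ)/def2-SVP; the barrier is counted from the minimum at the reactant end of the path; each number in a solvent rests on single points at the gas-phase geometries and is set against the gas phase; 0.5 kcal/mol or less counts as about the same. The calculation finds a barrier of 25.8 kcal/mol in the gas phase for this ring opening. For acetonitrile, the conductor-like model raises the barrier by 0.6 kcal/mol; SMD raises it by 1.5 kcal/mol. For toluene, the conductor-like model raises the barrier by 0.3 kcal/mol; SMD raises it by 1.1 kcal/mol: the first counts as about the same as in the gas phase. In the conductor-like model the barrier comes out about the same in acetonitrile and in toluene: 0.3 kcal/mol apart.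

B: Charges are IAO charges. The labelled atoms are C6, the ring carbon bearing the aryl group, C8, the ring methylene, C3, the ring carbon bearing one hydrogen, and N9, the ring nitrogen; at them C8-C6 breaks, C8-C3 rises to a double bond, N9-C6 rises to a double bond and C3-N9 drops to a single bond.

A: Signs aside, the labelled atoms bear about as much charge at the transition state as at the reactant end of the path. Of every 100 steps computed alike whose labelled atoms bear about as much charge, signs aside, at the transition state, acetonitrile in the conductor-like model lowers the barrier in 51, leaves it about the same in 33 and raises it in 16: this step is one of the 16 with the higher barrier; in SMD acetonitrile raises this step's barrier.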